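In `C/[N:1]=[C:5](C)/[CH:7]=[C:8](/c1cccnc1)[CH3:9]>>C[NH:1]/[C:5](C)=[CH:7]\[C:8](c1cccnc1)=[CH2:9]`, the bond H9-C9 has to break and the bond H9-N1 has to form. As drawn, from left to right, this step is a [1,5] sigmatropic shift of hydrogen from a methyl group, cis to the imine carbon and facing the lone pair of nitrogen, to the nitrogen of a 1-azadiene, giving a dienamine. The migrating H9 starts on C9, the methyl carbon on C8, and ends on N1, the imine nitrogen, which also bears a methyl group. C8 carries the pyridine ring, and C5 carries another methyl group. In the drawn structures the chain between the two ends rearranges: C5-N1 drops to a single bond, C7-C5 rises to a double bond, C8-C7 drops to a single bond and C9-C8 rises to a double bond.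

How high does the saddle point of this step stand above the reactant? What becomes of that figure when the kind of energy changes? And from which minimum is it counted?

Unless something else is named, barriers are counted from the reactant at its lowest located minimum and given in electronic energy, in the gas phase, at ωB97M-V/def2-TZVP//B3LYP-D3(BJ)/def2-SVP. By that count the calculation arrives at a barrier of 26.0 kcal/mol at ωB97M-V/def2-TZVP//B3LYP-D3(BJ)/def2-SVP in the gas phase, in electronic energy, above the reactant at its lowest located minimum.

The bare electronic energy is where the series of kinds begins. Zero-point energy is the energy of vibration that a molecule retains in its lowest vibrational state. With this term included, the step carries a barrier of 23.5 kcal/mol at ωB97M-V/def2-TZVP//B3LYP-D3(BJ)/def2-SVP in the gas phase, in electronic energy with zero-point energy, above the reactant at its lowest located minimum. Enthalpy comes next, with a barrier of 22.7 kcal/mol at ωB97M-V/def2-TZVP//B3LYP-D3(BJ)/def2-SVP in the gas phase, in enthalpy, above the reactant at its lowest located minimum. For free energy the calculation has a barrier of 25.7 kcal/mol at ωB97M-V/def2-TZVP//B3LYP-D3(BJ)/def2-SVP in the gas phase, in free energy (harmonic, 1 atm), above the reactant at its lowest located minimum. Treating the low modes after Grimme gives a barrier of 24.8 kcal/mol at ωB97M-V/def2-TZVP//B3LYP-D3(BJ)/def2-SVP in the gas phase, in free energy (low modes after Grimme, 1 atm), above the reactant at its lowest located minimum. The other standard state brings a barrier of 25.7 kcal/mol at ωB97M-V/def2-TZVP//B3LYP-D3(BJ)/def2-SVP in the gas phase, in free energy (harmonic, 1 M), above the reactant at its lowest located minimum. With the low modes after Grimme, the same standard state brings a barrier of 24.8 kcal/mol at ωB97M-V/def2-TZVP//B3LYP-D3(BJ)/def2-SVP in the gas phase, in free energy (low modes after Grimme, 1 M), above the reactant at its lowest located minimum.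

The count can also begin elsewhere. The minimum at the reactant end of the path is a starting point of its own, and from it the step has a barrier of 25.6 kcal/mol at ωB97M-V/def2-TZVP//B3LYP-D3(BJ)/def2-SVP in the gas phase, in electronic energy, above the minimum at the reactant end of the path.

Where does the step lead? The step has a reaction energy of 0.7 kcal/mol at ωB97M-V/def2-TZVP//B3LYP-D3(BJ)/def2-SVP in the gas phase, in electronic energy, between the minima at the two ends of the path. The geometry method assigns a reaction energy of 0.2 kcal/mol at B3LYP-D3(BJ)/def2-SVP in the gas phase, in electronic energy, between the minima at the two ends of the path.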